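In `COC(OC)/[CH:3]=[S+:4]/[O-:8].CC(=O)[C:7]#[CH:9]>>COC(OC)[C@H:3]1[S:4][O:8][C:7](C(C)=O)=[CH:9]1` two bonds have to be made, C3-C9 and O8-C7. None is drawn as breaking outright: C3-S4 drops to a single bond, and the C9-C7 triple bond ends as a double bond. The step drawn here, read from left to right, is a 1,3-dipolar cycloaddition of a sulfine (a thiocarbonyl oxide) to an alkyne. The product, `COC(OC)[C@@H:3]1[CH:9]=[C:7](C(C)=O)[O:8][S:4]1`, carries a five-membered ring of C3, S4, O8, C7 and C9, with the dimethoxymethyl group on C3 and the acetyl group on C7.

At the saddle point the reacting atoms form a ring of five atoms. That saddle point and the minima on both sides of it were optimised at B3LYP-D3(BJ)/def2-SVP in gas phase, and every other level discussed for this case is a single point on those geometries. What does the barrier of this step amount to, and how far does the number differ from one level to the next? What reaction energy goes with each level? Energies are given in electronic energy at B3LYP-D3(BJ)/def2-SVP in the gas phase, unless something else is named, and a barrier is counted from the separated molecules.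

Start with the level of the geometry itself. The calculation gives a barrier in electronic energy above the separated molecules at B3LYP-D3(BJ)/def2-SVP in the gas phase that comes to 2.1 kcal/mol. For the step as a whole there is a reaction energy of -73.7 kcal/mol in electronic energy between the separate, relaxed molecules of the two sides at B3LYP-D3(BJ)/def2-SVP in the gas phase.

The first single point changes the basis set alone. It yields a barrier in electronic energy above the separated molecules at B3LYP-D3(BJ)/6-31G(d)//B3LYP-D3(BJ)/def2-SVP in the gas phase that comes to 2.1 kcal/mol. The two sides of the step are separated by a reaction energy of -71.6 kcal/mol in electronic energy between the separate, relaxed molecules of the two sides at B3LYP-D3(BJ)/6-31G(d)//B3LYP-D3(BJ)/def2-SVP in the gas phase. Set against B3LYP-D3(BJ)/def2-SVP, B3LYP-D3(BJ)/6-31G(d)//B3LYP-D3(BJ)/def2-SVP moves the barrier, counted from the separated molecules, by 0.0 kcal/mol, which counts as about the same, both in electronic energy in the gas phase.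

The next level returns to the basis set of the geometry and changes the functional. Two starting points come into view here, the separated molecules and the complex of the partners, and the calculation has a barrier in electronic energy above the separated molecules at PBE0-D3(BJ)/def2-SVP//B3LYP-D3(BJ)/def2-SVP in the gas phase that comes to 1.6 kcal/mol and a barrier in electronic energy above the complex of the two partners at PBE0-D3(BJ)/def2-SVP//B3LYP-D3(BJ)/def2-SVP in the gas phase that comes to 11.6 kcal/mol. Keep basis-set superposition in mind: with a double-zeta basis, partners that sit close use each other's basis functions, so the complex and the saddle point both come out a few kcal/mol too low relative to the separated molecules. The step as a whole comes out with a reaction energy of -81.1 kcal/mol in electronic energy between the separate, relaxed molecules of the two sides at PBE0-D3(BJ)/def2-SVP//B3LYP-D3(BJ)/def2-SVP in the gas phase. Set against B3LYP-D3(BJ)/def2-SVP, PBE0-D3(BJ)/def2-SVP//B3LYP-D3(BJ)/def2-SVP moves the barrier, counted from the separated molecules, by 0.5 kcal/mol, which counts as about the same, both in electronic energy in the gas phase.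

The remaining two levels differ from that of the geometry in functional and basis set at once, and they share one basis set with each other. The first of them places the saddle point at a barrier in electronic energy above the separated molecules at M06-2X/6-311+G(d,p)//B3LYP-D3(BJ)/def2-SVP in the gas phase that comes to 8.1 kcal/mol. Its figure for the whole step is a reaction energy of -70.9 kcal/mol in electronic energy between the separate, relaxed molecules of the two sides at M06-2X/6-311+G(d,p)//B3LYP-D3(BJ)/def2-SVP in the gas phase. Set against B3LYP-D3(BJ)/def2-SVP, M06-2X/6-311+G(d,p)//B3LYP-D3(BJ)/def2-SVP raises the barrier, counted from the separated molecules, by 6.0 kcal/mol, both in electronic energy in the gas phase.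

The second of them yields a barrier in electronic energy above the separated molecules at ωB97X-D/6-311+G(d,p)//B3LYP-D3(BJ)/def2-SVP in the gas phase that comes to 11.2 kcal/mol. For the whole step it has a reaction energy of -67.9 kcal/mol in electronic energy between the separate, relaxed molecules of the two sides at ωB97X-D/6-311+G(d,p)//B3LYP-D3(BJ)/def2-SVP in the gas phase. Set against B3LYP-D3(BJ)/def2-SVP, ωB97X-D/6-311+G(d,p)//B3LYP-D3(BJ)/def2-SVP raises the barrier, counted from the separated molecules, by 9.0 kcal/mol, both in electronic energy in the gas phase. Outside that comparison, for steps of this kind the more reliable ωB97M-V/def2-TZVP puts the reaction energy about 7 kcal/mol higher than ωB97X-D/6-311+G(d,p) does, which would make it about -61 kcal/mol for this step. ωB97M-V/def2-TZVP also gives this step a barrier of 14.6 kcal/mol above the separated molecules.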